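`O=[CH:6][C:1](O)(O)[CH:7]=[O:5]>>O=[CH:6][O:5][CH:7]=[C:1](O)O` Of the three places along the path, is the oxygen atom of the aldehyde group that keeps its carbon-carbon bond most negative at the transition state? The reactant `O=[CH:6][C:1](O)(O)[CH:7]=[O:5]` is drawn as a central carbon atom with two hydroxyl groups and two aldehyde groups; the product `O=[CH:6][O:5][CH:7]=[C:1](O)O` is drawn as a formate ester of an enol whose far alkene carbon holds both hydroxyl groups. C6-O5 forms and C1-C6 breaks, within a ring of four reacting atoms at the transition state.

In e, and in the order reactant end of the path, transition state, product end, the labelled atoms bear these IAO charges, at B3LYP-D3(BJ)/def2-SVP: C6 0.24, 0.28, 0.39; C1 0.32, 0.44, 0.39; C7 0.26, 0.05, -0.14; O5 -0.36, -0.56, -0.29. O5 is the carbonyl oxygen of the aldehyde group that stays on the central carbon, and it is drawn as the ester oxygen of the product; O5 is more negative at the transition state than at either end of the path: by 0.20 e than at the reactant end, by 0.27 e than at the product end. C7 is the aldehyde carbon joined to O5, drawn as an alkene carbon in the product, and the two largest shifts toward negative charge among the labelled atoms on the way to the transition state are C7's and O5's: 0.21 e and 0.20 e. C1 is the central carbon that holds the two hydroxyl groups, and on the way to the transition state C1 has become more positive by 0.12 e: the largest such shift among the labelled atoms.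

Bond by bond, the Wiberg order (IAO basis, at B3LYP-D3(BJ)/def2-SVP) at the reactant end of the path, the transition state, the product end: C6-O5 0.01, 0.31, 1.10; C1-C6 0.91, 0.10, 0.03; C1-C7 0.91, 1.12, 1.66; C7-O5 1.95, 1.14, 0.97. C6 is the carbon of the formyl group that migrates from carbon to oxygen, and at the transition state C1-C6, which breaks, has gone through 92% of its change in bond order, the most among the bonds that form or break, and C6-O5, which forms, through 28%, the least. The Wiberg orders of an atom's own changing bonds, summed at the reactant end of the path, then at the transition state, then at the product end: O5 (C6-O5 and C7-O5): 1.96, 1.45, 2.07, with its lowest value at the transition state; C7 (C1-C7 and C7-O5): 2.86, 2.26, 2.63, with its lowest value at the transition state; C1 (C1-C6 and C1-C7): 1.82, 1.22, 1.69, with its lowest value at the transition state. Where a labelled atom with two or more changing bonds is more negative at the transition state than at either end of the path, the sum of these bonds' orders is lowest at the transition state, by 0.10 or more against both ends, in 95 of every 100 such atoms in the steps computed for this set as this one was, neither lowest nor highest by that much in 5, and highest in 0; O5 belongs to the 95 with the lowest sum at the transition state. For the migration of the formyl group from C1 to O5 the calculation gives a 50.0 kcal/mol barrier in electronic energy above the minimum at the reactant end of the path at ωB97M-V/def2-TZVP//B3LYP-D3(BJ)/def2-SVP in the gas phase.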